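The case opens with the drawn reaction: `S=c1n(-c2ccccc2)nnn1-c1ccccc1[C:1]#[CH:3].C1CCC([N:8]=[N+:5]=[N-:9])CC1>>S=c1n(-c2ccccc2)nnn1-c1ccccc1-[c:1]1[cH:3][n:8](C2CCCCC2)[n:5][n:9]1`. On the left stand two molecules. The substrate has a terminal alkyne on a benzene ring, where C3 carries the alkyne hydrogen and C1 is attached to the ring. The neighbouring ring position bears a five-membered ring of one carbon and four nitrogens, with a phenyl group on one of those nitrogens and a sulfur doubly bonded to the ring carbon. In the cyclohexyl azide, N8, N5 and N9 make up the azide chain, with N8 joined to the cyclohexyl group and N9 at the open terminus. The bonds that form are C3-N8 and C1-N9. The product carries a new five-membered ring of two carbons and three nitrogens. As drawn, the step is a cycloaddition of an azide to a terminal alkyne that gives the 1,4-triazole.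

The forecaster was given the structures, the changing bonds, the method and what was asked, and no number. The forecaster thought the benzene ring and its thione-bearing neighbour would activate the alkyne only mildly. It reasoned that the main cost would lie in bending the azide and the alkyne out of linearity. It expected that cost to be only partly repaid at the saddle point. The forecaster argued that attraction between the partners in the reactant arrangement would add to the barrier, and that the mild activation would offset this only in part. The forecaster expected C3-N8 to be the shorter of the forming bonds at the saddle point, because it pictured C3 as open and thought the aryl group would stabilise charge or radical character at C1. It expected C1-N9 to be the longer of the pair, because it judged that the neighbouring ring would encumber C1.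

For the energy of the step, gas-phase electronic energy is meant, counted from the complex of both partners. The coordinates and energies were obtained with a neural network potential, OrbMol v2. The potential was fitted to ωB97M-V with def2-TZVPD. Geometries and energies both include a correction from a small network trained on like steps at the potential's target DFT level. The calculation shows an activation barrier of 24.3 kcal/mol for this addition. The blind forecast of 21.0 kcal/mol for the barrier lies 3.3 kcal/mol under the calculated value. The step as a whole has a -70.8 kcal/mol reaction energy, from start to end of the path. The barrier starts from a single conformer and arrangement of the partners, and a lower one may exist.

The geometry comes next. The product has C3-N8 of length 1.35 Å at the end of the path and C1-N9 at 1.36 Å at the product end of the path. For the saddle point, Wiberg bond orders and charges were computed with GFN2-xTB. The forming bonds appear as C3-N8 with a bond order of 0.28 at the saddle point and C1-N9 with a bond order of 0.22. The bonds of the alkyne and the azide stand as C3-C1 with a bond order of 2.54, N8-N5 with a bond order of 1.48 and N5-N9 with a bond order of 2.10. The computed structure has C3-N8 measuring 2.08 Å at the transition state. The forecast of 2.08 Å for C3-N8 is exactly the calculated value. The other forming bond appears as C1-N9 at 2.23 Å in the transition state. The forecast of 2.22 Å for C1-N9 is 0.01 Å shorter than the calculated value.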